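`CC[N:3]=[N+:8]=[N-:2].N#CC[CH:4]=[CH2:1]`

An ethyl group sits on N3 of the azide, a cyanomethyl group sits on C4 of the alkene, and C1 is a bare methylene end: `CC[N:3]=[N+:8]=[N-:2].N#CC[CH:4]=[CH2:1]>>CC[N:3]1[N:8]=[N:2][CH2:1][C@H:4]1CC#N`.

The step drawn here, read from left to right, is a 1,3-dipolar cycloaddition of an azide to an alkene.

Reading the drawing, we see two bonds form, N3-C4 and N2-C1, and the product carries a five-membered ring of N3, N8, N2, C1 and C4. C4-C1 drops to a single bond. N3-N8 drops to a single bond.

How high should this climb be from the structures alone? We ask what a forecaster reasoned with no numbers at hand. The forecaster reasoned that the methylene should insulate the cyano group from C4, so the alkene would behave close to a plain terminal olefin. The forecaster argued that N3 on the substituted C4 would cost a little on top. The forecaster concluded that the addition should be slow and the climb demanding.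

And the overall energy? The forecaster reasoned that two pi bonds are traded for two sigma bonds, and it judged the five-membered ring to cost little. The step should then end clearly below its start.

Now we want numbers, and for that we fix our terms. The setting, unless another is named: electronic energy, ωB97M-V/def2-TZVP//B3LYP-D3(BJ)/def2-SVP, the gas phase, with a barrier measured from the separated molecules.

At the saddle point the calculation finds a barrier that comes to 17.9 kcal/mol in electronic energy above the separated molecules at ωB97M-V/def2-TZVP//B3LYP-D3(BJ)/def2-SVP in the gas phase. The blind forecast of 25.0 kcal/mol for the barrier in electronic energy above the separated molecules at ωB97M-V/def2-TZVP//B3LYP-D3(BJ)/def2-SVP in the gas phase proved 7.1 kcal/mol too high.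

From here we walk up the ladder of energies, one correction at a time, and we watch the same saddle point change its number. First comes the zero-point term, and with it we reach a barrier that comes to 19.1 kcal/mol in electronic energy with zero-point energy above the separated molecules at ωB97M-V/def2-TZVP//B3LYP-D3(BJ)/def2-SVP in the gas phase. Enthalpy is the next rung, where we find a barrier that comes to 18.5 kcal/mol in enthalpy above the separated molecules at ωB97M-V/def2-TZVP//B3LYP-D3(BJ)/def2-SVP in the gas phase. The barrier, counted from the separated molecules, moves by 0.6 kcal/mol when enthalpy takes the place of electronic energy at B3LYP-D3(BJ)/def2-SVP in the gas phase: the two values count as about the same.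

The free energy of activation is the free-energy difference between the saddle point and the separated molecules, the quantity that enters a rate expression. In free energy the saddle point stands at a barrier that comes to 31.7 kcal/mol in free energy (harmonic, 1 atm) above the separated molecules at ωB97M-V/def2-TZVP//B3LYP-D3(BJ)/def2-SVP in the gas phase. The barrier, counted from the separated molecules, rises by 13.8 kcal/mol when free energy (harmonic, 1 atm) takes the place of electronic energy at B3LYP-D3(BJ)/def2-SVP in the gas phase.

Next we treat the low modes differently, which brings a barrier that comes to 32.3 kcal/mol in free energy (low modes after Grimme, 1 atm) above the separated molecules at ωB97M-V/def2-TZVP//B3LYP-D3(BJ)/def2-SVP in the gas phase. Then we turn to the standard state, which brings a barrier that comes to 29.8 kcal/mol in free energy (harmonic, 1 M) above the separated molecules at ωB97M-V/def2-TZVP//B3LYP-D3(BJ)/def2-SVP in the gas phase. With both changes in place we arrive at a barrier that comes to 30.4 kcal/mol in free energy (low modes after Grimme, 1 M) above the separated molecules at ωB97M-V/def2-TZVP//B3LYP-D3(BJ)/def2-SVP in the gas phase.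

Now we follow the path down to where it leads. The path ends with a reaction energy that comes to -24.8 kcal/mol in electronic energy between the minima at the two ends of the path at ωB97M-V/def2-TZVP//B3LYP-D3(BJ)/def2-SVP in the gas phase. We also write a reaction energy that comes to -21.6 kcal/mol in electronic energy between the minima at the two ends of the path at B3LYP-D3(BJ)/def2-SVP in the gas phase. Our last entry is a reaction energy that comes to -31.0 kcal/mol in electronic energy between the separate, relaxed molecules of the two sides at ωB97M-V/def2-TZVP//B3LYP-D3(BJ)/def2-SVP in the gas phase. The blind forecast of -21.0 kcal/mol for the reaction energy in electronic energy between the separate, relaxed molecules of the two sides at ωB97M-V/def2-TZVP//B3LYP-D3(BJ)/def2-SVP in the gas phase proved 10.0 kcal/mol too high.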